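Note to self: look at the groups on the reacting atoms first. The step as drawn is `c1ccc([C:6]#[N+:1][S-:3])cc1.C[C:4](c1ccoc1)=[CH2:8]>>C[C@@:4]1(c2ccoc2)[C:6](c2ccccc2)=[N:1][S:3][CH2:8]1`. In the left partner a phenyl ring sits on C6, and from C6 the chain runs to N1 and then to S3, with a formal plus on N1 and a formal minus on S3. In the alkene, C4 bears a methyl group and a furan ring, while C8 is a bare methylene end. Two bonds form, C6-C4 and S3-C8. C4-C8 drops to a single bond and C6-N1 drops to a double bond. The product as drawn holds a five-membered ring with one sulfur and one nitrogen in it, and C4 ends up with four carbon neighbours.

As drawn, from left to right, this step is a 1,3-dipolar cycloaddition of a nitrile sulfide to an alkene.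

The saddle point and the minima on both sides were optimised at B3LYP-D3(BJ)/def2-SVP in the gas phase, and every other level here is a single point on those geometries. How high is the barrier at the geometry's own level? What do the other levels give for this same saddle point, and how far does each number stand from the first one?

Convention for these notes: unless something else is named, an energy here is an electronic energy at B3LYP-D3(BJ)/def2-SVP in the gas phase and a barrier is counted from the separated molecules. The geometry's own level gives a barrier of 5.6 kcal/mol at B3LYP-D3(BJ)/def2-SVP in the gas phase, in electronic energy, above the separated molecules. On the same geometries, with the dispersion term left off, the figure comes to a barrier of 19.6 kcal/mol at B3LYP/def2-SVP//B3LYP-D3(BJ)/def2-SVP in the gas phase, in electronic energy, above the separated molecules. With the dispersion term back on and the next basis set, the calculation has a barrier of 8.4 kcal/mol at B3LYP-D3(BJ)/def2-TZVP//B3LYP-D3(BJ)/def2-SVP in the gas phase, in electronic energy, above the separated molecules. Another functional on that same basis set gives a barrier of 9.0 kcal/mol at ωB97M-V/def2-TZVP//B3LYP-D3(BJ)/def2-SVP in the gas phase, in electronic energy, above the separated molecules.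

What about the step as a whole, from the separate molecules to the ring? The geometry's own level has a reaction energy of -38.2 kcal/mol at B3LYP-D3(BJ)/def2-SVP in the gas phase, in electronic energy, between the separate, relaxed molecules of the two sides. Leaving off the dispersion term, the same geometries give a reaction energy of -25.5 kcal/mol at B3LYP/def2-SVP//B3LYP-D3(BJ)/def2-SVP in the gas phase, in electronic energy, between the separate, relaxed molecules of the two sides. The next basis set gives a reaction energy of -34.6 kcal/mol at B3LYP-D3(BJ)/def2-TZVP//B3LYP-D3(BJ)/def2-SVP in the gas phase, in electronic energy, between the separate, relaxed molecules of the two sides. The last level, on the same geometries, has a reaction energy of -47.4 kcal/mol at ωB97M-V/def2-TZVP//B3LYP-D3(BJ)/def2-SVP in the gas phase, in electronic energy, between the separate, relaxed molecules of the two sides.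

Now the barrier differences against the geometry's own level, in the same order. On the dispersion term, at B3LYP-D3(BJ)/def2-SVP, in electronic energy, the D3(BJ) dispersion term lowers the barrier, counted from the separated molecules, by 14.0 kcal/mol. On the next basis set, from B3LYP-D3(BJ)/def2-SVP to B3LYP-D3(BJ)/def2-TZVP//B3LYP-D3(BJ)/def2-SVP the barrier, counted from the separated molecules, rises by 2.8 kcal/mol; both barriers are in electronic energy in the gas phase. And for the last level, from B3LYP-D3(BJ)/def2-SVP to ωB97M-V/def2-TZVP//B3LYP-D3(BJ)/def2-SVP the barrier, counted from the separated molecules, rises by 3.4 kcal/mol; both barriers are in electronic energy in the gas phase.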